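Which bonds have to be made and broken here, named by their atom labels? Look at the reaction as drawn: `O=C[c:1]1[cH:8][cH:3]o[cH:9]1.C1CC1[CH:5]=[O:7]>>O=C[C:1]1=[CH:8][C@@H:3]2O[C@H:9]1[O:7][C@H:5]2C1CC1`. As drawn, from left to right, this step is a hetero-Diels-Alder reaction of a diene with a heterodienophile.

Two bonds form, C3-C5 and C9-O7, and no bond breaks. Now, what are the two molecules? On the left you have `O=C[c:1]1[cH:8][cH:3]o[cH:9]1`, a furan that carries a formyl group, and this is the diene. Write its furan ring with double bonds at C1-C9 and C3-C8, and you see that the ends of the diene are C3 and C9, the two ring carbons bonded to the ring oxygen. Each of them bears one hydrogen. C1 carries the formyl group, and C8 bears one hydrogen. The formyl group is drawn unchanged on both sides of the arrow.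

The partner is `[O:7]=[CH:5]C1CC1`, cyclopropanecarbaldehyde. Its reacting double bond is C5-O7, and C5 bears the cyclopropyl ring and one hydrogen. Which atom meets which? C5 bonds to C3, and O7 bonds to C9. C5-O7 drops to a single bond. C3-C8 and C1-C9 each drop to a single bond, and C8-C1 rises to a double bond. At the saddle point the reacting atoms form a ring of six atoms, and the shape is exo.

What is new in the product, `O=C[C:1]1=[CH:8][C@@H:3]2O[C@H:9]1[O:7][C@H:5]2C1CC1`? You get a new ring through C3, C5, O7, C9, C1 and C8, bridged by the old ring oxygen between C3 and C9, and C9 now bears two oxygens.

Gas phase, electronic energies, barriers from the separated molecules; the geometries come from B3LYP-D3(BJ)/def2-SVP. At B3LYP-D3(BJ)/def2-SVP this step's barrier is 28.7 kcal/mol, at ωB97M-V/def2-TZVP 29.2 kcal/mol: a move by +0.5 kcal/mol. For that change the class's median is +5.2 kcal/mol over 638 steps computed alike; eight of ten lie between +1.3 kcal/mol and +9.4 kcal/mol; this step lies under the lower end of that span. In eight of ten or more of these steps the class's median, added to the barrier at B3LYP-D3(BJ)/def2-SVP, gave the barrier at ωB97M-V/def2-TZVP to within 4.2 kcal/mol: on a next step of the class computed alike allow for that much. For this step the sum is 33.9 kcal/mol and the barrier at ωB97M-V/def2-TZVP 29.2 kcal/mol: 4.7 kcal/mol apart, outside the allowance.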